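Compound P, `COc1c[cH:5][n:7]2c(c1)n[cH:2][c:6]2-[c:8]1[c:1]([C:4](F)(F)F)c(C)c(NC(=O)c2ccc([N+](=O)[O-])o2)c[cH:3]1`, begins at a furan ring carrying a nitro group; an amide links this furan to a benzene ring that also holds a methyl group, and C8 of that benzene ring bonds to C6 of a fused ring system whose far end carries a methoxy group. Of the four atoms beside the axis of compound P, C1 bears a trifluoromethyl group, C3 bears a hydrogen, N7 belongs to a fused ring and C2 bears a hydrogen

Compound Q, `CCC[C@H](C)n1c(CC)[n:10][c:12]2c1nc[cH:18][c:11]2-[c:16]1[c:13]([C:17](F)(F)F)nc(O)c[cH:14]1`, begins at a branched pentyl chain on a nitrogen of an imidazole ring; that ring also holds an ethyl group and is fused to a pyridine ring, whose C11 bonds to C16 of a further pyridine ring carrying a hydroxy group. Next to the axis of compound Q, C12 belongs to a fused ring, C18 bears a hydrogen, C13 bears a trifluoromethyl group and C14 bears a hydrogen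

Compound R, `COc1cc(NC(=O)c2c[c:20](COC(C)=O)[c:22](-[c:25]3[c:24](C(F)(F)[F:19])ccc[cH:26]3)[cH:23]c2)ccc1S(N)(=O)=O`, begins at a benzene ring with a sulfonamide group and a methoxy group; an amide links this ring to a central benzene ring with an acetoxymethyl side chain, and C22 of that central ring bonds to C25 of a terminal benzene ring. Next to the axis of compound R, C20 bears a methylene carbon, C23 bears a hydrogen, C24 bears a trifluoromethyl group and C26 bears a hydrogen

Each shows a rotation about the bond that joins two aromatic rings, through the plane. How do the barriers to this passage rank across the set? Behind both energies and geometries stands the neural network potential OrbMol v2. Each path is followed from the starting form across the top of the barrier to the final form. Each molecule has a single located saddle point here, and more may exist.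

In the flat form of compound P N7 lines up with C3, and C2 with C1. The twist of one ring against the other of compound P is about 60° in the starting form, 3° at the top of the barrier and about 85° in the final form. At the top of the barrier, where N7 of compound P meets C3, H5···H3 is down to 1.68 Å. C1-C4 of compound P turns as well on the way.

At the top of the barrier C12 of compound Q faces C14 and C18 faces C13. The twist about C11-C16 of compound Q is about 55° in the starting form, 0° at the top of the barrier and about 55° in the final form. Where C12 of compound Q passes C14, the nearest approach is N10···H14 at 1.99 Å. A turn about C13-C17 of compound Q comes with the motion.

At the top of the barrier C24 of compound R faces C23 and C26 faces C20. The twist about C25-C22 of compound R goes from about 75° in the starting form to 1° at the top of the barrier and to about 85° in the final form. At the top of the barrier, where C24 of compound R meets C23, F19···H23 is down to 2.01 Å.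

The potential was built to copy ωB97M-V/def2-TZVPD. The ranking question turns on the energies along these paths. Barriers count from the first minimum, as gas-phase electronic energy. The calculation yields a 15.4 kcal/mol barrier for compound P and a 7.5 kcal/mol barrier for compound Q. The remaining path carries a 22.5 kcal/mol barrier for compound R. A single starting conformer stands behind each barrier. The end of compound P lies 2.9 kcal/mol above the start. The end of compound Q lies at 0.1 kcal/mol against the start, which counts as level. The end minus the start of compound R comes to 0.3 kcal/mol, and the two count as level. Ranked by rising barrier: compound Q, compound P, compound R. In compound R both rings on the axis are benzene rings, whereas compound P and compound Q each place a fused ring system there. The molecules differ in more than the groups beside the axis.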